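The drawn reaction is `C[C:7]1=[CH:12][CH2:10][CH2:6][CH:4]=[C:9]1C=O.O=C1OC(=O)[CH:13]=[CH:2]1>>C[c:7]1[cH:12][cH:10][cH:6][cH:4][c:9]1C=O.O=C1OC(=O)[CH2:13][CH2:2]1`. In the cyclic diene, C10 and C6 are the two saturated ring carbons, and they are bonded to each other. Each carries two hydrogens, and one of these moves: H10 on C10, H6 on C6. Next to them stand C12 and C4. C12 is doubly bonded to C7, which bears the methyl group, and C4 is doubly bonded to C9, which bears the aldehyde group. C7 and C9 are bonded to each other, so the ring closes there. In the partner, C2 and C13 are the two alkene carbons, and each sits next to a carbonyl carbon of the anhydride ring.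

H10 ends on C2 and the former H6 on C13. H10-C10 and C6-H6 break; H10-C2 and H6-C13 form. C2-C13 drops to a single bond. On the right of the arrow, the six-membered ring is a benzene ring that carries the same methyl and aldehyde groups, and the two carbon skeletons remain separate molecules.

The step drawn here, read from left to right, is a transfer of two hydrogens from a dihydroarene to an alkene, drawn as one step.

How high is the barrier of this step, what becomes of that number when the energy method changes, and where does the step lead?

The level is ωB97M-V/def2-TZVP//B3LYP-D3(BJ)/def2-SVP in the gas phase, the energies are given in electronic energy and a barrier is counted from the separated molecules, unless something else is named. The step has a barrier that comes to 29.0 kcal/mol in electronic energy above the separated molecules at ωB97M-V/def2-TZVP//B3LYP-D3(BJ)/def2-SVP in the gas phase.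

What do the other methods give for one and the same saddle point? Keeping the structures of the saddle point and of the minima on both sides as B3LYP-D3(BJ)/def2-SVP gave them, the barrier in electronic energy above the separated molecules in the gas phase is 17.2 kcal/mol at B3LYP-D3(BJ)/def2-SVP, 14.2 kcal/mol at PBE0-D3(BJ)/def2-SVP, 24.9 kcal/mol at ωB97X-D/6-311+G(d,p) and 29.0 kcal/mol at ωB97M-V/def2-TZVP.

Two of these values can also be stated as shifts. With B3LYP-D3(BJ)/def2-SVP as the reference, PBE0-D3(BJ)/def2-SVP//B3LYP-D3(BJ)/def2-SVP gives a barrier, counted from the separated molecules, that is 3.0 kcal/mol lower, in electronic energy in the gas phase. Likewise, with B3LYP-D3(BJ)/def2-SVP as the reference, ωB97X-D/6-311+G(d,p)//B3LYP-D3(BJ)/def2-SVP gives a barrier, counted from the separated molecules, that is 7.7 kcal/mol higher, in electronic energy in the gas phase.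

Where does the path end? The step has a reaction energy that comes to -40.9 kcal/mol in electronic energy between the minima at the two ends of the path at B3LYP-D3(BJ)/def2-SVP in the gas phase. The calculation also yields a reaction energy that comes to -39.8 kcal/mol in electronic energy between the minima at the two ends of the path at ωB97M-V/def2-TZVP//B3LYP-D3(BJ)/def2-SVP in the gas phase.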